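Notes to self on this step: `c1(O)c2[C@@H]([C@H](CC(=O)c2ccc1)[OH:6])O.n1(cc[n+:7]([C:2](C)=O)c1)C.O=[C:3]([O-:1])C>>O=C1c2c([C@H](O)[C@H](C1)[O:6][C:2](C)=O)c(ccc2)O.C[C:3]([OH:1])=O.[n:7]1cn(C)cc1`.

O6 is a secondary hydroxyl oxygen of the substrate. Its ring carbon has a methylene group on one side, and that methylene sits next to the ketone. On the other side lies a carbon bearing a second hydroxyl group, and the fused benzene ring carries a third. C2 is the acetyl carbonyl carbon, bonded to a methyl group and to N7 of the positively charged ring. The other ring nitrogen bears a methyl group. O1 is a carboxylate oxygen of the acetate, bonded to C3.

As drawn, the step is an acyl transfer from an acyl imidazolium ion to an alcohol, with a carboxylate taking the proton.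

Reading the drawing: O6-C2 and H6-O1 form, while C2-N7 and O6-H6 break. The ring leaves uncharged and the acetate ends up as the neutral acid.

The forecaster reasoned that the cationic ring would make C2 strongly electrophilic. In the gas phase the reactants should form a tight ion pair, and the forecaster reasoned that charge transfer would cost part of that stabilisation. Bare acetate should be a strong base but weaker than an alkoxide, so proton transfer alone would be uphill. The forecaster pictured the proton largely shifted to O1 at the point where O6 bonds to C2. H6-O1 should be only moderately stretched there, and O6-C2 should be clearly long but advanced. The forecaster judged that the barrier would balance high electrophilicity against the cost of reorganising the ion pair.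

Now the structures. The bonds that break appear as C2-N7 at 1.46 Å in the path's first minimum and O6-H6 at 1.00 Å at the start of the path. How long are these bonds at the transition state? The optimised structure shows O6-C2 of length 1.91 Å and H6-O1 at 1.16 Å and C2-N7 at 1.52 Å and O6-H6 at 1.26 Å at the transition state.

The guess of 1.80 Å for O6-C2 was 0.11 Å too short. For the proton on O1, the guess of 1.15 Å for H6-O1 proved 0.01 Å too short.

The new bonds appear as O6-C2 at 1.37 Å at the end of the path and H6-O1 at 0.98 Å at the path's product end.

Next, how far each bond has changed. Wiberg bond orders are those of GFN2-xTB. For the forming bonds the calculation returns O6-C2 with a bond order of 0.36 in the transition state and H6-O1 with a bond order of 0.48. On the breaking side come C2-N7 with a bond order of 0.81 and O6-H6 with a bond order of 0.34. The acetate's carboxylate group shows C3-O1 with a bond order of 1.34.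

How high is the step?

Behind both geometries and energies stands a neural network potential named OrbMol v2. The potential imitates ωB97M-V/def2-TZVPD. The electronic energies were corrected by a small network trained on like steps at the potential's target DFT level.

For the energies, barriers are counted from the reactant-side minimum, in gas-phase electronic energy; in that minimum the molecules form a single complex.

The climb comes out as an activation barrier of 8.7 kcal/mol. Just one starting conformer and arrangement of the partners was followed.

The blind guess of 13.0 kcal/mol for the barrier lay 4.3 kcal/mol too high.

Where does the step land? Overall it has an energy of reaction of -15.7 kcal/mol, from one end of the path to the other, where the products remain together as one complex. Zero-point energy is not part of the electronic energies, and a hydrogen moves in this step. A hydrogen bond that is not drawn joins a hydroxyl hydrogen that stays on its atom to an oxygen (one bond from C3) at all three points. At the end of this path the imidazole has left the carbon; a shallow tetrahedral adduct on the way is not ruled out at the reference level.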